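Seeing `c1(c(C(O)=O)cn(c2c1c(N)c(c(c2F)N1C[C@H](NCC1)C[N:3](C)C)F)C1CC1)=O.[CH3:2][Br:9]>>O=C(O)c1c(=O)c2c(c(F)c(N3CCN[C@H](C[N+:3]([CH3:2])(C)C)C3)c(c2n(C2CC2)c1)F)N.[Br-:9]`, the forecaster reasoned that two neutral partners would give a cation and an anion with nothing around them to ease the separation of charge. The change drawn is a displacement of halide from an alkyl halide by a tertiary amine. In the drawn reactants N3 carries two methyl groups and a methylene link to a six-membered ring holding two nitrogens, and C2 is the carbon of the bromomethane, bonded to Br9. N3-C2 forms and C2-Br9 breaks.

What would have to be known to put a height on the barrier? The forecaster judged that the lack of support for the charge should raise the barrier and make the transition state late. Other features should lower it. The forecaster argued that N3 should be a basic nitrogen with alkyl groups that would disperse positive charge. The forecaster thought that a plain methyl carbon would offer N3 easy access. It expected the ring amine hydrogen to reach the departing bromide and stabilize it. The forecaster assumed that bromide would leave readily from a weak bond to carbon. The forecaster reasoned that the free energy barrier should lie close to the electronic one.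

How far should the two bonds have changed at that transition state? The forecaster expected C2-Br9 to be clearly stretched to build ionic character. It expected N3-C2 to be longer than a finished ammonium bond but well developed.

Each of these expectations needs a number. A neural network potential named OrbMol v2 produced both geometries and energies. The scale is gas-phase free energy (298 K and 1 atm, low modes after Grimme), from the partners' complex, except where stated.

How high is the climb? The step has a barrier that comes to 30.4 kcal/mol. The blind forecast of 17.0 kcal/mol for the barrier proved 13.4 kcal/mol too low. The path was traced from one initial conformer.

What is left of each bond at the saddle point? The charges and the Wiberg bond orders stem from GFN2-xTB. The saddle point shows N3-C2 with a bond order of 0.37 at the saddle beside C2-Br9 with a bond order of 0.57.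

And the lengths? For the bond to bromine, the computation finds a C2-Br9 length of 1.94 Å at the reactant end and C2-Br9 at 2.44 Å at the saddle point. The forecast of 2.48 Å for C2-Br9 was 0.04 Å too long.

The new bond remains to be measured. For it, the product has N3-C2 of length 1.50 Å at the end of the path and the saddle point has N3-C2 at 1.96 Å in the transition state. The guess of 2.08 Å for N3-C2 lay 0.12 Å too long. The potential mimics ωB97M-V in def2-TZVPD.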